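The nitrile oxide `CC(C)[C:2]#[N+:7][O-:8]` carries an isopropyl group on C2, the carbon of its carbon-nitrogen triple bond; next to C2 stands N7, formally positive, and at the end of the chain stands O8, formally negative. The alkene `C[C:3](F)=[CH2:4]` has a methyl group and a fluorine on C3, and C4 is its methylene end. The product side is one molecule, `CC(C)[C:2]1=[N:7][O:8][C@@:3](C)(F)[CH2:4]1`. As drawn, from left to right, this step is a 1,3-dipolar cycloaddition of a nitrile oxide to an alkene.

On the product side two bonds are new: C2-C4, which joins the carbon of the nitrile oxide to the methylene end, and O8-C3, which joins its oxygen to the carbon bearing the methyl group and the fluorine. These two bonds close a ring of five atoms, in which oxygen and nitrogen are neighbours. No connection between two atoms is gone as drawn. C2-N7 drops to a double bond, and C4-C3 drops to a single bond. The formal charges on N7 and O8 are absent from the product. C3 carries both oxygen and fluorine, and the product is drawn with one configuration at that centre.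

Each reaction energy is taken between the separate, relaxed molecules of the two sides; the geometries come from B3LYP-D3(BJ)/def2-SVP and stay the same at both levels; all energies are electronic energies in the gas phase. From M06-2X/def2-TZVP to ωB97M-V/def2-TZVP this step's reaction energy goes from -52.8 kcal/mol to -57.0 kcal/mol: the reaction energy shifts by -4.2 kcal/mol. Among the 1,539 steps counted for this class, the median shift is -4.3 kcal/mol and eight of ten fall between -5.1 kcal/mol and -3.3 kcal/mol; among those counted, this step lies inside that span. For a further step in this class, its reaction energy at M06-2X/def2-TZVP less 4.3 kcal/mol stands for the one at ωB97M-V/def2-TZVP, give or take 1.0 kcal/mol (how far the span above reaches from its median); that margin is on the change of level alone. On this step: -52.8 kcal/mol less 4.3 kcal/mol gives -57.1 kcal/mol, where ωB97M-V/def2-TZVP gives -57.0 kcal/mol, a gap of 0.1 kcal/mol, inside the margin.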